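`C[C:8](C)=[CH:9]C(F)(F)F.C1CC1[C:2](=[O:1])[O:7][OH:4]>>C[C:8]1(C)[C@@H:9](C(F)(F)F)[O:4]1.C1CC1[C:2]([OH:1])=[O:7]`

`C[C:8](C)=[CH:9]CC#N.C1CC1[C:2](=[O:1])[O:7][OH:4]>>C[C:8]1(C)[C@H:9](CC#N)[O:4]1.C1CC1[C:2]([OH:1])=[O:7]`

One class holds both reactions shown: taken from left to right as drawn, either one is an epoxidation of an alkene by a peracid (the Prilezhaev reaction).

The trifluoromethyl member and the cyanomethyl member share one molecule on each side. On the left-hand side of each stands the same peroxy acid: a cyclopropane ring bears C2, C2 has a double bond to O1 and a single bond to O7, O7 is bonded to O4, and O4 to H4. On the right-hand side of each stands cyclopropanecarboxylic acid, in which C2 has a single bond to O1, which carries the former H4, and a double bond to O7. The other molecule on the left-hand side is an alkene: C8 and C9 are joined by a double bond, C8 carries two methyl groups, and C9 carries one hydrogen and the group that varies. The other molecule on the right-hand side is an epoxide. Its ring has three atoms.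

The same bonds change in both members. C8-O4 and C9-O4 are new bonds, so O4 bridges C8 and C9, and H4-O1 is a new bond as well. O4-H4 and O4-O7 are lost. C8-C9 drops to a single bond, O7-C2 rises to a double bond, and C2-O1 drops to a single bond.

The one change of group lies on C9, an atom whose bonds change. In the trifluoromethyl member, the carbon bearing three fluorine atoms is bonded directly to C9 on both sides. In the cyanomethyl member, a methylene carbon takes that place on C9 on both sides, and the cyano group stands on the methylene, one atom away from C9.

At neither level is a structure relaxed again: reactants and products stand as optimised at B3LYP-D3(BJ)/def2-SVP; lower means further towards the negative; at 1.0 kcal/mol or less apart, two reaction energies are too close to call; the reaction energies compared are electronic ones, for the gas phase; a reaction energy is, for both members, the difference between the separate, relaxed molecules of the two sides, left-hand side subtracted from right-hand side.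

At B3LYP-D3(BJ)/def2-SVP the reaction energy of the trifluoromethyl member is -48.7 kcal/mol and that of the cyanomethyl member -51.6 kcal/mol; the two differ by 2.9 kcal/mol, with the cyanomethyl member the lower.

The trifluoromethyl member's reaction energy at ωB97M-V/def2-TZVP amounts to -50.2 kcal/mol, the cyanomethyl member's to -53.6 kcal/mol; the two differ by 3.4 kcal/mol, with the cyanomethyl member the lower.

The difference, the cyanomethyl member's reaction energy less the trifluoromethyl member's, is itself a reaction energy: that of a formal exchange, the cyanomethyl member's reaction run forwards and the trifluoromethyl member's run backwards.

On going from B3LYP-D3(BJ)/def2-SVP to ωB97M-V/def2-TZVP the reaction energy of the trifluoromethyl member shifts by -1.5 kcal/mol, the one of the cyanomethyl member by -2.0 kcal/mol; the difference reads -2.9 kcal/mol at B3LYP-D3(BJ)/def2-SVP and -3.4 kcal/mol at ωB97M-V/def2-TZVP and so changes by 0.5 kcal/mol.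

From 412 reactions of this class 570 pairs were formed and counted: 0.2 kcal/mol is the median size of a difference's change, 1.8 kcal/mol that of a reaction energy's shift; in eight pairs out of ten the change is 0.5 kcal/mol or less; a lower member is named at B3LYP-D3(BJ)/def2-SVP in 314 pairs; at ωB97M-V/def2-TZVP that member stays lower in 289, gives way in none, and the call is too close in 25; this pair is part of that count.

For a pair of the class that was not counted, no correction is applied: the difference at B3LYP-D3(BJ)/def2-SVP is taken over at ωB97M-V/def2-TZVP, and eight times out of ten that misses by 0.5 kcal/mol or less; of the 314 ranked pairs the ranking survives in 289; the 0.2 kcal/mol of a difference compares with 1.8 kcal/mol for a reaction energy on its own: at least double; agreement between the two settings is counted; the accuracy of either level is a separate matter.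

This pair: a change of 0.5 kcal/mol in the difference, within the 0.5 kcal/mol that covers eight pairs in ten; the ranking is the same both times: the cyanomethyl member lies lower at B3LYP-D3(BJ)/def2-SVP and at ωB97M-V/def2-TZVP.

How often such an estimate holds was counted on some computed cases of the class; for further cases it may hold less often.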